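Let's start with what you can read straight off the drawing, and here is the reaction: `C[Si](C)(C)Oc1cc[c:9](-[c:4]2[n:2][o:1][c:8](=O)[o:7]2)cn1>>C[Si](C)(C)Oc1cc[c:9]([N:2]=[C:4]=[O:7])cn1.O=[C:8]=[O:1]`. Which groups sit on the reacting atoms? C9 is a carbon of a six-membered ring that holds one nitrogen, and through C9-C4 it carries the second ring of the molecule. Each ring neighbour of C9 is a carbon bearing one hydrogen, and one of those neighbours is bonded to the ring nitrogen. Opposite C9 in the six-membered ring stands the carbon with the trimethylsilyloxy group, and that carbon is also bonded to the ring nitrogen. What about the second ring? Walk round it and you count C4, N2, O1, C8 and O7: five atoms. C4 is the carbon that holds the six-membered ring. N2 has no substituent of its own and is joined to O1 by a nitrogen-oxygen single bond. C8 stands between O1 and O7 and bears a carbonyl oxygen as well, which gives C8 three oxygens in all.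

Now turn to the right-hand side. Where has that second ring gone? You find two products: an isocyanate on the six-membered ring, and carbon dioxide. Trace the atoms. The isocyanate chain runs N2, C4, O7, and N2 stands on C9. So C9-N2 forms and C9-C4 breaks: the ring at C9 has changed partner, from carbon to nitrogen. The carbon dioxide holds C8, O1 and the carbonyl oxygen. So N2-O1 breaks and C8-O7 breaks. What becomes of O1 and O7? C4-O7 rises to a double bond, and O1-C8 rises to a double bond. How many bonds is that? One forms and three break, in the same step, while the bonds inside the six-membered ring and the trimethylsilyloxy group stay as drawn.

Energies are electronic, at B3LYP-D3(BJ)/def2-SVP; the barrier is counted from the minimum at the reactant end of the path; each number in a solvent rests on single points at the gas-phase geometries and is set against the gas phase; 0.5 kcal/mol or less counts as about the same. For this step the calculation finds a barrier of 40.8 kcal/mol in the gas phase. In the conductor-like model acetonitrile lowers the barrier by 0.6 kcal/mol and toluene lowers it by 0.3 kcal/mol: the second counts as about the same as in the gas phase. In SMD acetonitrile lowers the barrier by 0.8 kcal/mol and toluene lowers it by 0.4 kcal/mol: the second counts as about the same as in the gas phase. For each solvent the two continuum models, the conductor-like one and SMD, give barriers within 0.5 kcal/mol of each other. The charges are IAO charges. The labelled atoms are C9 in the ring that bears the trimethylsilyloxy group and C4, N2, O1, C8 and O7 in the ring attached to it; at them C9-N2 forms, C9-C4 breaks, N2-O1 breaks, C8-O7 breaks, C4-O7 rises to a double bond and O1-C8 rises to a double bond. Signs aside, the labelled atoms bear 0.34 e more charge at the transition state than at the reactant end of the path. Of every 100 steps computed alike whose labelled atoms bear over 0.10 e more charge, signs aside, at the transition state, acetonitrile in the conductor-like model lowers the barrier in 62, leaves it about the same in 21 and raises it in 17: this step is one of the 62 with the lower barrier; in SMD acetonitrile lowers this step's barrier.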